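What stands on the reacting atoms? One molecule is `C[CH:4]=[N+:5]=[N-:3]`. Its carbon C4 carries a methyl group and one hydrogen, and it is joined by a double bond to the central nitrogen N5. N5 bears the formal positive charge, and the terminal nitrogen N3 bears the formal negative charge. The other molecule is `C/[CH:6]=[CH:7]/[N+](=O)[O-]`, drawn with a trans double bond. A methyl group sits on C6, and a nitro group sits on C7.

Which bonds can form? The two ends of the diazo molecule, C4 and N3, each have to bond to one alkene carbon, and a five-membered ring closes. C4-N5 drops to a single bond, and C6-C7 drops to a single bond. The two ends can meet the alkene carbons in two ways. On paths 4 and 3, C4-C7 and N3-C6 form, giving `C[C@@H:6]1[N:3]=[N:5][C@H:4](C)[C@H:7]1[N+](=O)[O-]` and `C[C@H:4]1[N:5]=[N:3][C@H:6](C)[CH:7]1[N+](=O)[O-]`. On paths 2 and 1, C4-C6 and N3-C7 form, giving `C[C@H]1[C@H]([N+](=O)[O-])N=N[C@@H]1C` and `C[C@@H]1[C@H](C)N=N[C@H]1[N+](=O)[O-]`. The nitro-bearing carbon then sits next to a ring nitrogen. The two products of each pair have the same connectivity and differ in the stereochemistry drawn on the ring.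

Which pairing would suit the two ends of the dipole? The forecaster reasoned that C4 would be the nucleophilic end and N3 the electrophilic end. It reasoned that the nitro group would make C7 strongly electron-poor and leave C6 as the site for nucleophilic attack. The forecaster expected that C4 bonding to C6 and N3 bonding to C7 would be the matched pairing. Paths 3 and 4 should then sit clearly above paths 1 and 2.

Inside each pair the forecaster thought that the relative orientation of the groups would decide. It reasoned that the trans approach of path 2 would keep the two methyl groups apart, and that path 2 would lie below path 1. It reasoned that path 3 would set the methyl on C4 cis to the nitro group on C7, and that path 4 would lie below path 3.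

Now the barriers. The setting, unless another is named: electronic energy, ωB97M-V/def2-TZVP//B3LYP-D3(BJ)/def2-SVP, the gas phase, with a barrier measured from the separated molecules. The blind forecast that the barriers would rise in the order path 2, path 1, path 4 and path 3 holds as far as the calculation tells them apart: in rising order of the barrier in electronic energy above the separated molecules at ωB97M-V/def2-TZVP//B3LYP-D3(BJ)/def2-SVP in the gas phase: path 2, 6.9 kcal/mol; path 3, 8.4 kcal/mol, and path 1, 8.5 kcal/mol, and path 4, 9.1 kcal/mol, about the same.

Where does that leave the paths? Path 2 is favoured over path 3, of the paths computed. Between these two, the barrier in electronic energy above the separated molecules at ωB97M-V/def2-TZVP//B3LYP-D3(BJ)/def2-SVP in the gas phase of path 3 lies 1.5 kcal/mol above that of path 2. Path 1 comes next in the comparison with path 2. The barrier in electronic energy above the separated molecules at ωB97M-V/def2-TZVP//B3LYP-D3(BJ)/def2-SVP in the gas phase of path 2 lies 1.6 kcal/mol below that of path 1. Path 4 completes it. The barrier in electronic energy above the separated molecules at ωB97M-V/def2-TZVP//B3LYP-D3(BJ)/def2-SVP in the gas phase of path 4 lies 2.2 kcal/mol above that of path 2.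

How far have the new bonds come at each saddle point? The reacting atoms form a ring of five atoms at each of the four transition states. Bond orders are Wiberg bond orders in the IAO basis and charges are IAO charges, at B3LYP-D3(BJ)/def2-SVP. The transition state is early in all four paths.

Take path 4. C4-C7 has made 32% of its change in bond order at the transition state of path 4, and N3-C6 has made 35% of its change in bond order. N3-C6 and C4-C7 are about equally far along at the transition state of path 4.

Path 2 makes the other pair of bonds. C4-C6 has made 40% of its change in bond order at the transition state of path 2, and N3-C7 has made 20% of its change in bond order. At the transition state of path 2, C4-C6 is further along than N3-C7.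

Path 3 shares its bonds with path 4. C4-C7 has made 31% of its change in bond order at the transition state of path 3, and N3-C6 has made 37% of its change in bond order.

Path 1 shares its bonds with path 2. C4-C6 has made 40% of its change in bond order at the transition state of path 1, and N3-C7 has made 21% of its change in bond order. At the transition state of path 1, N3-C7 is less advanced than C4-C6.

Where does the charge sit on the three reacting carbons? Path 4 shows -0.09 e on C4 at the transition state of path 4, -0.14 e on C7 and -0.12 e on C6. Path 2 shows -0.11 e on C4 at the transition state of path 2, -0.10 e on C6 and -0.17 e on C7. Path 3 shows -0.09 e on C4 at the transition state of path 3, -0.15 e on C7 and -0.11 e on C6. Path 1 shows -0.11 e on C4 at the transition state of path 1, -0.10 e on C6 and -0.17 e on C7. The terminal nitrogen remains. In rising order of the charge on N3 at the transition state: path 3, -0.09 e, and path 4, -0.09 e, about the same; path 1, -0.06 e, and path 2, -0.06 e, about the same.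

What do the closed rings come to? In rising order of the reaction energy in electronic energy between the separate, relaxed molecules of the two sides at ωB97M-V/def2-TZVP//B3LYP-D3(BJ)/def2-SVP in the gas phase: path 4, -41.6 kcal/mol, and path 3, -41.3 kcal/mol, about the same; path 2, -38.3 kcal/mol, and path 1, -37.5 kcal/mol, about the same.

One more set of barriers comes from the method that gave the geometries. Path 4 has a barrier on path 4 of 5.7 kcal/mol in electronic energy above the separated molecules at B3LYP-D3(BJ)/def2-SVP in the gas phase. Path 2 has a barrier on path 2 of 3.4 kcal/mol in electronic energy above the separated molecules at B3LYP-D3(BJ)/def2-SVP in the gas phase. Path 3 has a barrier on path 3 of 4.4 kcal/mol in electronic energy above the separated molecules at B3LYP-D3(BJ)/def2-SVP in the gas phase. Path 1 has a barrier on path 1 of 5.0 kcal/mol in electronic energy above the separated molecules at B3LYP-D3(BJ)/def2-SVP in the gas phase.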